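`[CoH:3]<-1(<-[C-:5]#[O+])(<-[C-]#[O+])(<-[CH2:1]=[CH:2]1C[C@@]1([C@@H](c2ccccc2C1)O)C1=CCc2ccccc21)<-[C-]#[O+]`

A: Start with the groups next to the metal: Co3 carries the hydride H3 and the end alkene C1-C2, and C2 bears a methylene tether to a hydroxy-indane ring that also holds an indenyl group.

`[CoH:3]<-1(<-[C-:5]#[O+])(<-[C-]#[O+])(<-[CH2:1]=[CH:2]1C[C@@]1([C@@H](c2ccccc2C1)O)C1=CCc2ccccc21)<-[C-]#[O+]>>[Co:3](<-[C-:5]#[O+])([CH2:1][CH2:2]C[C@]1(Cc2ccccc2[C@H]1O)C1=CCc2ccccc12)(<-[C-]#[O+])<-[C-]#[O+]`

B: What else sits on the metal?

A: At the start Co3 bears three carbon monoxide ligands.

B: Where is the carbonyl C5 placed?

A: At the start C5 stands opposite H3 on Co3, and at the end it stands beside H3.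

B: And how does the alkene sit?

A: At the start the alkene is already lined up with the bond from Co3 to H3.

B: What happens in the step?

A: The drawing shows an insertion of an alkene into a cobalt-hydrogen bond that gives the linear alkyl. C2-H3 forms, and Co3-H3 and Co3-C2 pass into an agostic contact.

B: How was it computed?

A: OrbMol v2 (a neural network potential) produced both energies and geometries; OrbMol v2 imitates ωB97M-V/def2-TZVPD, and a small network taught at that level on similar steps corrected both geometries and energies. All three points were computed with paired spins, as a singlet.

B: How many ligand arrangements were tried?

A: One arrangement of the ligands was computed.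

B: Does another part of the molecule compete?

A: No other reactive group of the molecule was examined.

B: The forecaster saw the drawing, the kind of step, the method and a note on the starting form, but no number. The forecaster judged the crowded, electron-rich hydride ready to react with little reorganisation, as H3 had only to slide across to C2 while C1 tightened onto Co3. It reasoned that C5, a strong acceptor, weakened the bond from Co3 to H3 and helped the migration. It judged delivery to C2 a little harder than in ethylene, as C2 bore the bulky chain, yet it expected cobalt on the unhindered C1 to keep that bulk away from the carbonyls. It weighed the new carbon-hydrogen and metal-carbon bonds against the lost alkene hold and metal-hydrogen bond, allowed for some agostic support from a neighbouring carbon-hydrogen bond, and expected a moderately downhill step. It concluded that a low barrier and a downhill step meant an early saddle point, with the bond from Co3 to H3 stretched only a little and C2 still far from H3.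

A: What did the calculation give for the energies?

B: The measure is gas-phase electronic energy, from the starting form. The step takes a climb of 2.0 kcal/mol to the saddle point. The path began from a single initial conformer. On the barrier the forecaster gave 5.0 kcal/mol, which is 3.0 kcal/mol too high. The end lies 4.7 kcal/mol below the start. On the end minus the start the forecaster offered -9.0 kcal/mol, which is 4.3 kcal/mol too low.

A: How firm is that barrier?

B: In one direction, forward or back, the barrier lies near the method's error. Zero-point energy is left out of the electronic energies, and a hydrogen moves in this step.

A: And the bonds around the moving hydrogen?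

B: C2-H3 goes from 1.65 Å at the top of the barrier to 1.18 Å in the final form. For C2-H3 in the transition state the forecast was 1.72 Å, 0.07 Å too long. In the starting form Co3-H3 is 1.48 Å, at the top of the barrier 1.49 Å, in the final form 1.73 Å. The guess for Co3-H3 in the transition structure, 1.54 Å, turned out 0.05 Å too long. Co3-C2 is 2.15 Å at the top of the barrier, against 2.26 Å in the starting form and 2.23 Å in the final form.

A: Where does the metal finish on the alkene carbons?

B: At the top of the barrier Co3-C1 is 2.08 Å, in the final form 1.96 Å. C2-C1 runs from 1.36 Å through 1.40 Å at the top of the barrier to 1.50 Å.

A: What shape does the moving core take at the saddle point?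

B: The angle C1-Co3-H3 is 88° at the top of the barrier, and the angle Co3-H3-C2 measures 87° at the top of the barrier.

A: And the carbonyl C5?

B: Co3-C5 is 1.80 Å in the starting form, 1.77 Å at the top of the barrier and 1.77 Å in the final form.

A: Anything the final drawing hides?

B: At the end H3 and C2 are held by Co3 in an agostic contact that is not drawn. The calculation did not choose which carbon ends on cobalt; the drawing set it.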